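`Fc1c(F)c(F)c([C:8]#[N+:1][S-:2])c(F)c1F.C[C:5]#[C:4]Br`

A pentafluorophenyl ring sits on C8, a bromine on C4 and a methyl group on C5. N1 stands between C8 and S2, with a formal positive charge on N1 and a formal negative charge on S2. The step as drawn is `Fc1c(F)c(F)c([C:8]#[N+:1][S-:2])c(F)c1F.C[C:5]#[C:4]Br>>C[c:5]1[s:2][n:1][c:8](-c2c(F)c(F)c(F)c(F)c2F)[c:4]1Br`. As drawn, from left to right, this step is a 1,3-dipolar cycloaddition of a nitrile sulfide to an alkyne.

What must change? C8-C4 and S2-C5 are the two new bonds. The drawn product is a five-membered ring that carries the pentafluorophenyl ring, the bromine and the methyl group.

What should the barrier be, judging from the structures? The forecaster reasoned that the pentafluorophenyl group would pull electron density out of the dipole. It thought the bromine would leave the alkyne polarised and somewhat electron-poor. The forecaster expected the methyl group to push density toward C4. C4 should then pair with the electrophilic C8, while the soft S2 would close onto C5. The forecaster pictured a weakly bound dipole of high energy, so the transition state should be early.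

And how should the energy of the whole step come out? The forecaster reasoned that two pi bonds would become two sigma bonds of the new ring. It reasoned that the unstable dipole would add to the energy released.

How high is the barrier, then? Barriers are counted from the separated molecules; unless something else is named they are given in electronic energy, in the gas phase, at ωB97M-V/def2-TZVP//B3LYP-D3(BJ)/def2-SVP. The calculation finds a barrier in electronic energy above the separated molecules at ωB97M-V/def2-TZVP//B3LYP-D3(BJ)/def2-SVP in the gas phase that comes to 10.7 kcal/mol. The blind forecast of 12.0 kcal/mol for the barrier in electronic energy above the separated molecules at ωB97M-V/def2-TZVP//B3LYP-D3(BJ)/def2-SVP in the gas phase lies 1.3 kcal/mol over the calculated value and counts as a hit.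

What happens to that figure with the kind of energy? The first step beyond the bare figure is a barrier in electronic energy with zero-point energy above the separated molecules at ωB97M-V/def2-TZVP//B3LYP-D3(BJ)/def2-SVP in the gas phase that comes to 11.3 kcal/mol. Next comes a barrier in enthalpy above the separated molecules at ωB97M-V/def2-TZVP//B3LYP-D3(BJ)/def2-SVP in the gas phase that comes to 11.2 kcal/mol. Then stands a barrier in free energy (harmonic, 1 atm) above the separated molecules at ωB97M-V/def2-TZVP//B3LYP-D3(BJ)/def2-SVP in the gas phase that comes to 21.6 kcal/mol. A change of standard state gives a barrier in free energy (harmonic, 1 M) above the separated molecules at ωB97M-V/def2-TZVP//B3LYP-D3(BJ)/def2-SVP in the gas phase that comes to 19.8 kcal/mol.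

The treatment of low modes after Grimme gives each vibration an entropy between that of a harmonic oscillator and that of a free rotor, closer to the rotor the softer the vibration, and it leaves zero-point energy and enthalpy harmonic. That treatment yields a barrier in free energy (low modes after Grimme, 1 atm) above the separated molecules at ωB97M-V/def2-TZVP//B3LYP-D3(BJ)/def2-SVP in the gas phase that comes to 23.3 kcal/mol. With the other standard state it yields a barrier in free energy (low modes after Grimme, 1 M) above the separated molecules at ωB97M-V/def2-TZVP//B3LYP-D3(BJ)/def2-SVP in the gas phase that comes to 21.5 kcal/mol.

What do other levels make of the same geometries? The barrier in electronic energy above the separated molecules in the gas phase, always with the saddle point and the minima on both sides as optimised at B3LYP-D3(BJ)/def2-SVP, comes to 7.6 kcal/mol at B3LYP-D3(BJ)/def2-SVP, 17.4 kcal/mol at B3LYP/6-31G(d), 11.5 kcal/mol at ωB97X-D/def2-SVP and 10.7 kcal/mol at ωB97M-V/def2-TZVP. Each can also be put as a shift from the geometry's own level. In electronic energy in the gas phase, the change from B3LYP-D3(BJ)/def2-SVP to B3LYP/6-31G(d)//B3LYP-D3(BJ)/def2-SVP raises the barrier, counted from the separated molecules, by 9.8 kcal/mol. Likewise, in electronic energy in the gas phase, the change from B3LYP-D3(BJ)/def2-SVP to ωB97X-D/def2-SVP//B3LYP-D3(BJ)/def2-SVP raises the barrier, counted from the separated molecules, by 3.9 kcal/mol.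

Where does the step lead? The path ends with a -85.6 kcal/mol reaction energy in electronic energy between the minima at the two ends of the path at ωB97M-V/def2-TZVP//B3LYP-D3(BJ)/def2-SVP in the gas phase. The same path also has a -73.7 kcal/mol reaction energy in electronic energy between the minima at the two ends of the path at B3LYP-D3(BJ)/def2-SVP in the gas phase. The molecules on their own give a -93.4 kcal/mol reaction energy in electronic energy between the separate, relaxed molecules of the two sides at ωB97M-V/def2-TZVP//B3LYP-D3(BJ)/def2-SVP in the gas phase. The blind forecast of -68.0 kcal/mol for the reaction energy in electronic energy between the separate, relaxed molecules of the two sides at ωB97M-V/def2-TZVP//B3LYP-D3(BJ)/def2-SVP in the gas phase lies 25.4 kcal/mol over the calculated value.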